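I read the drawing before anything else. There are two molecules: `C/[N+:5]([O-:9])=[CH:4]/c1ccc(F)cc1` and `FC(F)(F)C[C:7]#[CH:2]`. In the nitrone, C4 carries the fluorophenyl ring and one hydrogen. C4 is double-bonded to N5. N5 carries a methyl group and O9, and it has the formal positive charge. O9 has the formal negative charge and no other bond. So C4, N5 and O9 form the reacting unit, and N5 stands between the carbon and the oxygen. In the alkyne, C2 is the bare end of the triple bond, with one hydrogen. C7 is the other end. C7 carries a methylene group, and that methylene carries the trifluoromethyl group. So the two ends of the triple bond are distinct.

I need two new bonds, one to C4 and one to O9. Two pairings are open. I write the substituted carbon at carbon path as `C/[N+:5]([O-:9])=[CH:4]/c1ccc(F)cc1.FC(F)(F)C[C:7]#[CH:2]>>C[N:5]1[O:9][CH:2]=[C:7](CC(F)(F)F)[C@@H:4]1c1ccc(F)cc1`. There C4-C7 forms and O9-C2 forms, and the chain ends up on the ring carbon bonded to C4. I write the substituted carbon at oxygen path as `C/[N+:5]([O-:9])=[CH:4]/c1ccc(F)cc1.FC(F)(F)C[C:7]#[CH:2]>>C[N:5]1[O:9][C:7](CC(F)(F)F)=[CH:2][C@H:4]1c1ccc(F)cc1`. There C4-C2 forms and O9-C7 forms, and the chain ends up on the ring carbon bonded to O9. On both, C4-N5 drops to a single bond and C2-C7 drops to a double bond. Each path is one reaction step, and at each transition state the reacting atoms form a ring of five atoms.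

What should one expect from the structures alone? The forecaster reasoned that the trifluoroethyl chain would act through induction. It reasoned that the chain would pull density away from C7 and leave C2 as the richer end. It thought that C4 would be the electrophilic end of the dipole and O9 the nucleophilic end. The forecaster argued that joining C2 to C4 and O9 to C7 would be the matched pairing. The forecaster judged that this pairing would also keep the chain away from the fluorophenyl ring. The forecaster expected that the substituted carbon at oxygen path would have the lower barrier.

The level is ωB97M-V/def2-TZVP//B3LYP-D3(BJ)/def2-SVP in the gas phase, the energies are given in electronic energy and a barrier is counted from the separated molecules, unless something else is named. On the barriers, the blind forecast that the substituted carbon at oxygen path would have the lower barrier does not hold: the barrier in electronic energy above the separated molecules at ωB97M-V/def2-TZVP//B3LYP-D3(BJ)/def2-SVP in the gas phase on the substituted carbon at carbon path, 14.1 kcal/mol, and that on the substituted carbon at oxygen path, 13.6 kcal/mol, are about the same. Now the gap itself. The barrier in electronic energy above the separated molecules at ωB97M-V/def2-TZVP//B3LYP-D3(BJ)/def2-SVP in the gas phase of the substituted carbon at oxygen path and that of the substituted carbon at carbon path lie 0.5 kcal/mol apart, which counts as about the same. The substituted carbon at oxygen path and the substituted carbon at carbon path lie too close to name a winner.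

I move to the transition states. I want to know how far each has come. Charges are IAO charges and bond orders are Wiberg bond orders in the IAO basis, at B3LYP-D3(BJ)/def2-SVP. I ask where on its path each saddle point stands. The transition state is early in both paths. I set the two saddle points side by side. The two paths are about the same in the mean share of their change in bond order that the two forming bonds have made, the charge on C4 and the synchronicity, all at the transition state. I take the two new bonds of the substituted carbon at carbon path. At the transition state of the substituted carbon at carbon path, O9-C2 and C4-C7 are about equally far along.

I look at the atoms one at a time. I begin with O9, the atom present in the new ring on both paths. The charge on O9 at the transition state of the substituted carbon at carbon path, -0.41 e, is more positive than that at the transition state of the substituted carbon at oxygen path, -0.44 e. Then I take the alkyne carbons, path by path. I find C7 with a charge of -0.12 e at the transition state of the substituted carbon at carbon path and C2 with a charge of -0.13 e. Its rival has C2 with a charge of -0.26 e at the transition state of the substituted carbon at oxygen path and C7 with a charge of 0.02 e.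

Now I leave the saddle points and go to the two products. The reaction energy in electronic energy between the separate, relaxed molecules of the two sides at ωB97M-V/def2-TZVP//B3LYP-D3(BJ)/def2-SVP in the gas phase on the substituted carbon at carbon path, -48.7 kcal/mol, and that on the substituted carbon at oxygen path, -48.0 kcal/mol, are about the same. The final question is how the two barriers look at the level of the geometries. The barrier in electronic energy above the separated molecules at B3LYP-D3(BJ)/def2-SVP in the gas phase on the substituted carbon at oxygen path, 9.7 kcal/mol, is higher than that on the substituted carbon at carbon path, 8.5 kcal/mol.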